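Let us put the step on the board: `N#Cc1cccc([N:9]=[N+:8]=[N-:7])c1.C/[CH:3]=[CH:6]\C=O>>C[C@@H:3]1[N:7]=[N:8][N:9](c2cccc(C#N)c2)[C@@H:6]1C=O`. We read the drawing before anything else. In `C/[CH:3]=[CH:6]\C=O`, the double bond joins C3 and C6. C3 carries a methyl group, and C6 carries the aldehyde group. In `N#Cc1cccc([N:9]=[N+:8]=[N-:7])c1`, N9 is the azide nitrogen bonded to the benzene ring, and that ring has a cyano group meta to it. At the other end of the azide stands N7, the terminal nitrogen, with no substituent on it.

Two bonds must form, N9-C6 and N7-C3. With them a five-membered ring closes in `C[C@@H:3]1[N:7]=[N:8][N:9](c2cccc(C#N)c2)[C@@H:6]1C=O`, which holds C3, N7, N8, N9 and C6. C6-C3 drops to a single bond, and so does N9-N8. The step drawn here, read from left to right, is a 1,3-dipolar cycloaddition of an azide to an alkene.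

The saddle point and the minima on both sides are optimised at B3LYP-D3(BJ)/def2-SVP. At the saddle point, the reacting atoms form a ring of five atoms, and the carbonyl group on C6 is s-trans, with its oxygen on the side of its bond to C6 away from the double bond C6-C3. Every other level on our board is a single point on these geometries, so the atoms stay where they are from here on.

Two questions are open. How high is the barrier on these structures, and what reaction energy goes with it? And how far does the number at each other level stand from the one at the geometry's own level?

Here the level is B3LYP-D3(BJ)/def2-SVP in the gas phase, energies are told in electronic energy and a barrier is measured from the separated molecules, save where something else is named. On these structures the step has a barrier that comes to 12.9 kcal/mol in electronic energy above the separated molecules at B3LYP-D3(BJ)/def2-SVP in the gas phase. The step also carries a -24.0 kcal/mol reaction energy in electronic energy between the separate, relaxed molecules of the two sides at B3LYP-D3(BJ)/def2-SVP in the gas phase.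

We keep the basis set of that level and take the functionals one after another. What do we write down for B3LYP/def2-SVP? The saddle point now shows a barrier that comes to 20.8 kcal/mol in electronic energy above the separated molecules at B3LYP/def2-SVP//B3LYP-D3(BJ)/def2-SVP in the gas phase. The two sides of the step show a -16.2 kcal/mol reaction energy in electronic energy between the separate, relaxed molecules of the two sides at B3LYP/def2-SVP//B3LYP-D3(BJ)/def2-SVP in the gas phase. With B3LYP-D3(BJ)/def2-SVP as the reference, B3LYP/def2-SVP//B3LYP-D3(BJ)/def2-SVP gives a barrier, counted from the separated molecules, that is 7.9 kcal/mol higher, in electronic energy in the gas phase.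

Next on the board comes PBE0-D3(BJ)/def2-SVP. For this saddle point we write down a barrier that comes to 12.5 kcal/mol in electronic energy above the separated molecules at PBE0-D3(BJ)/def2-SVP//B3LYP-D3(BJ)/def2-SVP in the gas phase. Beside it goes a -31.7 kcal/mol reaction energy in electronic energy between the separate, relaxed molecules of the two sides at PBE0-D3(BJ)/def2-SVP//B3LYP-D3(BJ)/def2-SVP in the gas phase. With B3LYP-D3(BJ)/def2-SVP as the reference, PBE0-D3(BJ)/def2-SVP//B3LYP-D3(BJ)/def2-SVP moves the barrier, counted from the separated molecules, by no more than 0.4 kcal/mol, in electronic energy in the gas phase: the two values count as about the same.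

Now we turn from the functionals to the basis set, and ask what stands at B3LYP-D3(BJ)/6-31G(d). The step here has a barrier that comes to 10.8 kcal/mol in electronic energy above the separated molecules at B3LYP-D3(BJ)/6-31G(d)//B3LYP-D3(BJ)/def2-SVP in the gas phase. Its two sides show a -25.8 kcal/mol reaction energy in electronic energy between the separate, relaxed molecules of the two sides at B3LYP-D3(BJ)/6-31G(d)//B3LYP-D3(BJ)/def2-SVP in the gas phase. With B3LYP-D3(BJ)/def2-SVP as the reference, B3LYP-D3(BJ)/6-31G(d)//B3LYP-D3(BJ)/def2-SVP gives a barrier, counted from the separated molecules, that is 2.1 kcal/mol lower, in electronic energy in the gas phase.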